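`C[C:10](=[O:2])[CH:6]=[C:5]=[O:9].COCC[CH:3]=[O:7]>>COCC[C@@H:3]1[O:2][C:10](C)=[CH:6][C:5](=[O:9])[O:7]1`

`FC(F)(F)[C:10]([CH:6]=[C:5]=[O:9])=[O:2].COCC[CH:3]=[O:7]>>COCC[C@@H:3]1[O:2][C:10](C(F)(F)F)=[CH:6][C:5](=[O:9])[O:7]1`

One class holds both reactions shown: taken from left to right as drawn, either one is a [4+2] cycloaddition of an alpha-oxoketene with a carbonyl compound to a 1,3-dioxin-4-one.

The single change is the group on C10: a methyl group in the methyl member, a trifluoromethyl group in the trifluoromethyl member. On the left-hand side of each reaction stand two separate molecules. One is the alpha-oxoketene, in which C10 carries a double bond to O2 and a single bond to C6, and C6 carries a double bond to C5, which in turn has a double bond to O9. The other is an aldehyde, with a double bond between C3 and O7 and a methoxyethyl chain on C3. On the right-hand side stands one molecule, with a six-membered ring made up of O2, C3, O7, C5, C6 and C10.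

Two bonds are new on the right-hand side: O2-C3 forms, and C5-O7 forms. No bond breaks. O2-C10 drops to a single bond, C6-C5 drops to a single bond and C3-O7 drops to a single bond, while C10-C6 rises to a double bond.

The changed group sits directly on C10, an atom whose bonds change. On the left-hand side, C10 is the carbonyl carbon of the alpha-oxoketene. On the right-hand side, C10 is a ring atom, next to O2, which holds the new bond to C3, and double-bonded to C6, which is next to C5, the atom with the other new bond.

Right-hand side less left-hand side, taken between the separate, relaxed molecules of the two sides: that is either member's reaction energy; structures are not part of the comparison: reactants and products are those optimised at B3LYP-D3(BJ)/def2-SVP for both levels; reaction energies are ranked with their signs, the more negative being the lower, and not ranked at 1.0 kcal/mol or less apart; neither the kind of energy nor the medium changes: each number is an electronic reaction energy in the gas phase.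

The methyl member has a reaction energy of -34.0 kcal/mol at B3LYP-D3(BJ)/def2-SVP, the trifluoromethyl member one of -32.9 kcal/mol, so that the methyl member lies 1.1 kcal/mol lower.

The reaction energies at ωB97M-V/def2-TZVP are -32.5 kcal/mol (the methyl member) and -31.7 kcal/mol (the trifluoromethyl member): a difference of 0.8 kcal/mol, too close to call.

The difference, the trifluoromethyl member's reaction energy less the methyl member's, is itself a reaction energy: that of a formal exchange, the trifluoromethyl member's reaction run forwards and the methyl member's run backwards.

As the level changes, the methyl member's reaction energy shifts by +1.5 kcal/mol, the trifluoromethyl member's by +1.2 kcal/mol: the difference goes from +1.1 kcal/mol to +0.8 kcal/mol, a change of 0.3 kcal/mol.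

For 824 pairs from 468 reactions of the class, a pair's difference changes by a median of 0.6 kcal/mol, against 1.3 kcal/mol for a reaction energy alone, both as sizes; in eight pairs out of ten the change is 1.4 kcal/mol or less; of 551 pairs with a lower member at B3LYP-D3(BJ)/def2-SVP, that member is still the lower at ωB97M-V/def2-TZVP in 472, the other one in 1, and the call is too close in 78; this pair is part of that count.

If a further pair from the class is to be judged, the difference at ωB97M-V/def2-TZVP can be put equal to the one at B3LYP-D3(BJ)/def2-SVP, a rule that is off by 1.4 kcal/mol or less eight times out of ten; the lower member stays the lower in 472 of 551 pairs that can be ranked; the 0.6 kcal/mol of a difference compares with 1.3 kcal/mol for a reaction energy on its own: at least double; the counts compare one setting with the other and give no verdict on either level.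

This pair: a change of 0.3 kcal/mol in the difference, within the 1.4 kcal/mol that covers eight pairs in ten; and a ranking is possible at B3LYP-D3(BJ)/def2-SVP (the methyl member lower) but not at ωB97M-V/def2-TZVP.

How often such an estimate holds was counted on some computed cases of the class; for further cases it may hold less often.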